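Question: how high is the barrier for the addition of the azide `[N-]=[N+]=Nc1ccc(F)cc1` to the alkene `C=CCOC`, and what does that figure depend on?

Start from the drawn structures, `Fc1ccc([N:1]=[N+:9]=[N-:6])cc1.COC[CH:5]=[CH2:2]>>COC[C@@H:5]1[N:1](c2ccc(F)cc2)[N:9]=[N:6][CH2:2]1`. In the azide, N1 carries the fluorophenyl ring, N9 is the central nitrogen with the formal positive charge, and N6 is the terminal nitrogen with the formal negative charge. In the alkene, C5 bears the methoxymethyl group and C2 is the unsubstituted methylene end. Two bonds form, N1-C5 and N6-C2. C5-C2 and N1-N9 each drop to a single bond. The product `COC[C@H:5]1[CH2:2][N:6]=[N:9][N:1]1c1ccc(F)cc1` is a five-membered ring that keeps a double bond between N9 and N6.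

The forecaster reasoned that the alkene has no conjugating substituent and that the ether oxygen, one carbon removed, would offer it no real help. It thought that the fluorophenyl group should ease the bending of the azide somewhat, and that this would not change the picture. A slow thermal addition, as for an ordinary terminal alkene, was therefore expected. For the reaction energy the forecaster argued that two pi bonds should be traded for two sigma bonds, and that the release would stay below that of an addition ending in a triazole.

An energy needs its convention: the level is ωB97M-V/def2-TZVP//B3LYP-D3(BJ)/def2-SVP in the gas phase and the energies are given in electronic energy, unless something else is named; a barrier is counted from the separated molecules. For this saddle point the calculation finds an 18.1 kcal/mol barrier in electronic energy above the separated molecules at ωB97M-V/def2-TZVP//B3LYP-D3(BJ)/def2-SVP in the gas phase. On the height of the climb, the blind forecast of 24.0 kcal/mol for the barrier in electronic energy above the separated molecules at ωB97M-V/def2-TZVP//B3LYP-D3(BJ)/def2-SVP in the gas phase was 5.9 kcal/mol too high. The two sides of the equation are separated by a -31.1 kcal/mol reaction energy in electronic energy between the separate, relaxed molecules of the two sides at ωB97M-V/def2-TZVP//B3LYP-D3(BJ)/def2-SVP in the gas phase. The blind forecast of -26.0 kcal/mol for the reaction energy in electronic energy between the separate, relaxed molecules of the two sides at ωB97M-V/def2-TZVP//B3LYP-D3(BJ)/def2-SVP in the gas phase was 5.1 kcal/mol too high.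

Now keep the saddle point and change only the kind of energy. With the vibrations at rest included, going from electronic energy to electronic energy with zero-point energy at B3LYP-D3(BJ)/def2-SVP in the gas phase raises the barrier, counted from the separated molecules, by 1.1 kcal/mol. Next, going from electronic energy to enthalpy at B3LYP-D3(BJ)/def2-SVP in the gas phase moves the barrier, counted from the separated molecules, by 0.7 kcal/mol, which counts as about the same. The free energy is a different matter: going from electronic energy to free energy (harmonic, 1 atm) at B3LYP-D3(BJ)/def2-SVP in the gas phase raises the barrier, counted from the separated molecules, by 13.6 kcal/mol. That step leaves a 31.7 kcal/mol barrier in free energy (harmonic, 1 atm) above the separated molecules at ωB97M-V/def2-TZVP//B3LYP-D3(BJ)/def2-SVP in the gas phase. Treating the low modes after Grimme yields a 32.8 kcal/mol barrier in free energy (low modes after Grimme, 1 atm) above the separated molecules at ωB97M-V/def2-TZVP//B3LYP-D3(BJ)/def2-SVP in the gas phase. The standard state is the reference concentration or pressure assigned to every species, and for dissolved species it is one mole per litre in place of one atmosphere of gas. With the harmonic treatment the answer becomes a 29.8 kcal/mol barrier in free energy (harmonic, 1 M) above the separated molecules at ωB97M-V/def2-TZVP//B3LYP-D3(BJ)/def2-SVP in the gas phase. With both changes made, the same saddle point carries a 30.9 kcal/mol barrier in free energy (low modes after Grimme, 1 M) above the separated molecules at ωB97M-V/def2-TZVP//B3LYP-D3(BJ)/def2-SVP in the gas phase.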